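What could the forecaster see, and what not? It had the two drawn molecules, the product, the bonds that change, and the method by which the numbers were to be obtained. It had no energy, no distance and no bond order from the calculation.

The structures come first. Partner A is `Cl[c:3]1[cH:2][cH:9][cH:1]o1`, which bears C1, C2, C3 and C9, and partner B is `[CH2:5]=[C:7](Br)C(=O)OC`, which bears C5 and C7. Partner A is a five-membered ring with one oxygen atom, and its C3 bears a chlorine. In partner B the carbon C7 bears a bromine and the ester group, while C5 is a methylene end. C3-C7 forms and C1-C5 forms, and the product `COC(=O)[C@@:7]1(Br)[CH2:5][C@H:1]2[CH:9]=[CH:2][C@:3]1(Cl)O2` carries an oxygen bridge between C1 and C3. At the saddle point the reacting atoms make a ring of six, in the endo arrangement.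

Which of the two new bonds would be the more advanced one? The forecaster reasoned that C1 and C5 are the unsubstituted ends of their molecules. It thought that the ester group would draw density away from C5 and make it the electrophilic end of partner B. The contact C1-C5 was therefore expected to be the shorter one at the transition state. The forecaster argued that C3 and C7 both carry substituents, so that their bond should be the longer one there. It pictured the ring oxygen and the chlorine as supports for partial positive character at C3.

How high would the barrier be? The forecaster reasoned that the adduct would cost partner A the stabilisation of its ring. It thought that the chlorine would weaken partner A as a donor. It assumed that the substituents on C7 would add a further cost, and that the endo arrangement would give some of it back.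

Where on the path would the transition state lie? The forecaster judged that one advanced bond and one delayed bond should average out near the middle, so it expected a central transition state.

Now the geometry of the optimised saddle point. It has a single imaginary frequency of 384i cm-1, and it shows C3-C7 measuring 2.64 Å at the transition state. The forecast of 2.70 Å for C3-C7 is 0.06 Å longer than the calculated value and counts as a hit.

The other new bond is the one between the unsubstituted ends. The same structure has C1-C5 measuring 1.85 Å. On this distance, the forecast of 2.05 Å for C1-C5 is 0.20 Å longer than the calculated value.

What does the electron count say about the two contacts? A convention is needed here: charges are IAO charges and bond orders are Wiberg bond orders in the IAO basis, at B3LYP-D3(BJ)/def2-SVP. By that count, C3-C7 stands at 20% of its change in bond order at the transition state, and C1-C5 stands at 61% of its change in bond order. Between the two molecules, partner A has given up 0.23 e of charge at the transition state.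

Next, the height of the saddle point. For the energies, barriers are counted from the separated molecules; unless something else is named they are given in electronic energy, in the gas phase, at ωB97M-V/def2-TZVP//B3LYP-D3(BJ)/def2-SVP. The method used for the geometry itself yields a barrier in electronic energy above the separated molecules at B3LYP-D3(BJ)/def2-SVP in the gas phase that comes to 11.7 kcal/mol. The reference method yields a barrier in electronic energy above the separated molecules at ωB97M-V/def2-TZVP//B3LYP-D3(BJ)/def2-SVP in the gas phase that comes to 17.7 kcal/mol. As to this height, the blind forecast of 20.0 kcal/mol for the barrier in electronic energy above the separated molecules at ωB97M-V/def2-TZVP//B3LYP-D3(BJ)/def2-SVP in the gas phase lies 2.3 kcal/mol over the calculated value.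

One question remains, the place of the saddle point along the path. The calculation finds that the two forming bonds have made 41% of their change in bond order on average at the transition state. The blind forecast that the transition state would be central holds: this is a central transition state.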